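What has to change in `[CH:8]1=[N:9][CH2:2][CH2:7]1>>[CH:8]([N:9]=[CH2:2])=[CH2:7]`? C7-C2 breaks, and with it the four-membered ring of C8, N9, C2 and C7 opens. C7-C8 rises to a double bond, N9-C2 rises to a double bond, and C8-N9 drops to a single bond. The three bonds that stay already join their atoms in the reactant, so no new pair of atoms is linked.

The step drawn here, read from left to right, is a four-electron ring opening of a 1-azetine.

Two things have to be known before any figure for this step can be trusted: how high the barrier is, and on which level that figure stands. The saddle point and the minima on both sides were optimised at B3LYP-D3(BJ)/def2-SVP, and every other level here is a single point on those geometries. Does the height of the barrier depend on the level? Does the reaction energy?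

The level is B3LYP-D3(BJ)/def2-SVP in the gas phase and the energies are given in electronic energy, unless something else is named; a barrier is counted from the reactant at its lowest located minimum. To open the ring, the molecule has to pass a barrier of 34.0 kcal/mol in electronic energy above the reactant at its lowest located minimum at B3LYP-D3(BJ)/def2-SVP in the gas phase. And what separates the two sides once the step is over? The calculation arrives at a reaction energy in electronic energy between the separate, relaxed molecules of the two sides at B3LYP-D3(BJ)/def2-SVP in the gas phase that comes to -8.2 kcal/mol.

Now the test. Two levels change the basis set alone. What does B3LYP-D3(BJ)/6-31G(d) say? The step there has a barrier of 34.9 kcal/mol in electronic energy above the reactant at its lowest located minimum at B3LYP-D3(BJ)/6-31G(d)//B3LYP-D3(BJ)/def2-SVP in the gas phase. Its two sides are separated by a reaction energy in electronic energy between the separate, relaxed molecules of the two sides at B3LYP-D3(BJ)/6-31G(d)//B3LYP-D3(BJ)/def2-SVP in the gas phase that comes to -6.5 kcal/mol. In electronic energy in the gas phase, the change from B3LYP-D3(BJ)/def2-SVP to B3LYP-D3(BJ)/6-31G(d)//B3LYP-D3(BJ)/def2-SVP moves the barrier, counted from the reactant at its lowest located minimum, by 0.8 kcal/mol, which counts as about the same.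

And B3LYP-D3(BJ)/def2-TZVP? On the same geometries the step has a barrier of 32.5 kcal/mol in electronic energy above the reactant at its lowest located minimum at B3LYP-D3(BJ)/def2-TZVP//B3LYP-D3(BJ)/def2-SVP in the gas phase. For the two sides the calculation yields a reaction energy in electronic energy between the separate, relaxed molecules of the two sides at B3LYP-D3(BJ)/def2-TZVP//B3LYP-D3(BJ)/def2-SVP in the gas phase that comes to -9.5 kcal/mol. In electronic energy in the gas phase, the change from B3LYP-D3(BJ)/def2-SVP to B3LYP-D3(BJ)/def2-TZVP//B3LYP-D3(BJ)/def2-SVP lowers the barrier, counted from the reactant at its lowest located minimum, by 1.5 kcal/mol.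

Two further levels change the functional alone. What does PBE0-D3(BJ)/def2-SVP report? On those geometries the step now carries a barrier of 37.2 kcal/mol in electronic energy above the reactant at its lowest located minimum at PBE0-D3(BJ)/def2-SVP//B3LYP-D3(BJ)/def2-SVP in the gas phase. Between the two sides stands a reaction energy in electronic energy between the separate, relaxed molecules of the two sides at PBE0-D3(BJ)/def2-SVP//B3LYP-D3(BJ)/def2-SVP in the gas phase that comes to -2.5 kcal/mol. In electronic energy in the gas phase, the change from B3LYP-D3(BJ)/def2-SVP to PBE0-D3(BJ)/def2-SVP//B3LYP-D3(BJ)/def2-SVP raises the barrier, counted from the reactant at its lowest located minimum, by 3.2 kcal/mol.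

And what does ωB97X-D/def2-SVP report? Here the step has a barrier of 38.9 kcal/mol in electronic energy above the reactant at its lowest located minimum at ωB97X-D/def2-SVP//B3LYP-D3(BJ)/def2-SVP in the gas phase. The two sides show a reaction energy in electronic energy between the separate, relaxed molecules of the two sides at ωB97X-D/def2-SVP//B3LYP-D3(BJ)/def2-SVP in the gas phase that comes to -2.3 kcal/mol. In electronic energy in the gas phase, the change from B3LYP-D3(BJ)/def2-SVP to ωB97X-D/def2-SVP//B3LYP-D3(BJ)/def2-SVP raises the barrier, counted from the reactant at its lowest located minimum, by 4.9 kcal/mol.

One level remains, and it changes functional and basis set at once. What does M06-2X/6-311+G(d,p) report for this step? On the same geometries the calculation yields a barrier of 36.3 kcal/mol in electronic energy above the reactant at its lowest located minimum at M06-2X/6-311+G(d,p)//B3LYP-D3(BJ)/def2-SVP in the gas phase. For the two sides there is a reaction energy in electronic energy between the separate, relaxed molecules of the two sides at M06-2X/6-311+G(d,p)//B3LYP-D3(BJ)/def2-SVP in the gas phase that comes to -4.8 kcal/mol. In electronic energy in the gas phase, the change from B3LYP-D3(BJ)/def2-SVP to M06-2X/6-311+G(d,p)//B3LYP-D3(BJ)/def2-SVP raises the barrier, counted from the reactant at its lowest located minimum, by 2.3 kcal/mol.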